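The question is which bonds change in `[CH:7]#[N+:3][O-:1].FC(F)(F)[C:5]#[N:8]>>FC(F)(F)[c:5]1[o:1][n:3][cH:7][n:8]1`, what sits at the reacting atoms, and what barrier the step has.

The step drawn here, read from left to right, is a 1,3-dipolar cycloaddition of a nitrile oxide to a nitrile.

Two bonds have to be made, C7-N8 and O1-C5, and no bond has to be broken outright. Every atom of the two reactants stays in the product, and nothing is set free. The two triple bonds are the ones that give way: drawn with alternating bonds in the ring, C7-N3 goes from a triple to a double bond, and N8-C5 goes from a triple to a double bond.

The nitrile oxide `[CH:7]#[N+:3][O-:1]` is a chain of three heavy atoms, C7, N3 and O1. The end atom C7 carries one hydrogen and is otherwise bonded to N3 alone. The central atom N3 bears a formal positive charge. The other end atom, O1, bears a formal negative charge and is bonded to N3 alone.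

The nitrile `FC(F)(F)[C:5]#[N:8]` brings two reacting atoms, C5 and N8. C5 carries the trifluoromethyl group, whose three fluorine atoms stay on their own carbon, and that carbon takes no part in the bond changes. N8 is an end atom with no further substituent.

The pairing as drawn joins the carbon end of the nitrile oxide to the nitrogen of the nitrile, and its oxygen end to the carbon that carries the trifluoromethyl group. The product `FC(F)(F)[c:5]1[o:1][n:3][cH:7][n:8]1` is a neutral ring of five atoms, closed by those two new bonds. In it, C5 bears O1, N8 and the trifluoromethyl group, and C7 bears N3, N8 and its hydrogen.

Geometries from B3LYP-D3(BJ)/def2-SVP; on them electronic energies in the gas phase, barriers from the separated molecules.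

10.6 kcal/mol at B3LYP-D3(BJ)/def2-SVP, 13.2 kcal/mol at ωB97M-V/def2-TZVP: this step's barrier moves by +2.6 kcal/mol between the two.

That move has a median of +3.8 kcal/mol in its class (56 steps computed alike) and runs from +3.1 kcal/mol to +4.5 kcal/mol in eight of ten: this step lies under the lower end of that span.

For a next step of this class computed alike: add the class's median to the barrier at B3LYP-D3(BJ)/def2-SVP and allow for 0.7 kcal/mol: in eight of ten or more of these steps the sum lay that near the barrier at ωB97M-V/def2-TZVP.

This step's own sum, 14.4 kcal/mol, misses its barrier at ωB97M-V/def2-TZVP by 1.2 kcal/mol: more than the allowance; taken as it is, the barrier at B3LYP-D3(BJ)/def2-SVP misses that at ωB97M-V/def2-TZVP by 2.6 kcal/mol; this step is itself among the 56 steps counted.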